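Look at the groups beside the reacting atoms in `C[C@H]1[C@H](S(C)(=O)=O)[C@@H:5]2[CH:6]=[N:3][C@H:9]1[N:7]=[N:4]2>>C[C@H]1[C@H](S(C)(=O)=O)[CH:5]=[CH:6][N:3]=[CH:9]1.[N:4]#[N:7]`. As drawn, from left to right, this step is a retro-Diels-Alder loss of dinitrogen from the bicyclic adduct of an azine and an alkene. What does each bridgehead carry? C5 and C9 each bear one hydrogen. On the saturated carbon bridge, the neighbour of C5 holds a methylsulfonyl group and the neighbour of C9 holds a methyl group. Three bridges of two atoms each join C5 and C9: that carbon bridge, the nitrogen pair N4 and N7 joined by a double bond, and the pair C6 and N3, also joined by a double bond. Which bonds break? C5-N4 and N7-C9, the two that tie the nitrogen pair to the bridgeheads. N4-N7 becomes the triple bond of dinitrogen, `N#N`. What remains is `C[C@@H]1[CH:9]=[N:3][CH:6]=[CH:5][C@H]1S(C)(=O)=O`, a six-membered ring holding one nitrogen. C5-C6 rises to a double bond, C9-N3 rises to a double bond, and N3-C6 drops to a single bond. C5 now carries its hydrogen on a carbon-carbon double bond, and C9 carries its hydrogen on a carbon-nitrogen double bond. On geometries from B3LYP-D3(BJ)/def2-SVP throughout: electronic energies in the gas phase, with barriers from the reactant at its lowest located minimum. This step's barrier is 6.5 kcal/mol at B3LYP/def2-SVP and 6.8 kcal/mol at B3LYP-D3(BJ)/def2-SVP: it moves by +0.3 kcal/mol. Over 376 steps of the class, computed alike, that change has a median of +0.3 kcal/mol; its middle eight tenths run from +0.1 kcal/mol to +0.6 kcal/mol: this step lies inside that span. A small median move, +0.3 kcal/mol: the allowance is what to mind; take the barrier at B3LYP/def2-SVP of a next step computed alike and add the median of its class; the barrier at B3LYP-D3(BJ)/def2-SVP should lie within 0.3 kcal/mol of that: the sum lay that near in eight of ten or more of the steps counted. With nothing added this step's barriers at B3LYP/def2-SVP and at B3LYP-D3(BJ)/def2-SVP lie 0.3 kcal/mol apart; adding the median gives 6.8 kcal/mol and leaves 0.0 kcal/mol: within the allowance. The 376 steps counted do not include this step.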